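I start with what is drawn. The ring `CO[c:9]1[cH:1][cH:7]o[cH:2]1` is common to both reactions. A methoxy group sits on C9, and C9 is bonded to C2. C2 and C7 are the two ring carbons beside the ring oxygen. The partner is `COC(=O)[CH:5]=[O:8]` in one member and `C[CH:5]=[O:8]` in the other, and each brings a carbon-oxygen double bond, C5-O8.

Two bonds form: C2-C5 and C7-O8. C5-O8 drops to a single bond, and C9-C1 rises to a double bond.

The one change is the group on C5: methoxycarbonyl or methyl. I fix its place. It stands directly on a reacting atom, an atom that receives a new bond.

The forecaster reasoned that the ester group would pull down the empty orbital of the carbonyl and make C5 more electrophilic. The forecaster expected the methyl group to blunt C5 instead. The forecaster argued that the ester would also stabilise the transition state directly. The forecaster concluded that the methoxycarbonyl member would have the lower barrier. The forecaster guessed a size for the gap as well.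

What follows is electronic energy at ωB97M-V/def2-TZVP on geometries from B3LYP-D3(BJ)/def2-SVP in the gas phase wherever nothing else is named, with each barrier counted from the separated molecules. The blind forecast that the methoxycarbonyl member would have the lower barrier holds: the barrier in electronic energy above the separated molecules at ωB97M-V/def2-TZVP//B3LYP-D3(BJ)/def2-SVP in the gas phase for the methoxycarbonyl member, 9.6 kcal/mol, is lower than that for the methyl member, 20.8 kcal/mol. The blind forecast of 7.0 kcal/mol for the gap by which the methoxycarbonyl member would lie below the other, both barriers taken in electronic energy above the separated molecules at ωB97M-V/def2-TZVP//B3LYP-D3(BJ)/def2-SVP in the gas phase, came out 4.2 kcal/mol too small. Going from the methyl group to the methoxycarbonyl group on C5, the barrier in electronic energy above the separated molecules at ωB97M-V/def2-TZVP//B3LYP-D3(BJ)/def2-SVP in the gas phase of the methoxycarbonyl member lies 11.2 kcal/mol below that of the methyl member.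

Now I look inside the two transition states. The bond orders are of Wiberg's kind, in the IAO basis and the charges are IAO charges, at B3LYP-D3(BJ)/def2-SVP. The bond at the changed atom is C2-C5, and I take it now. The two members are about the same in the C2-C5 distance, the charge on C2 and the charge on C7, all at the transition state.

Then comes C7-O8, the other new bond. C7-O8 at the transition state of the methyl member, 2.06 Å, is longer than that bond at the transition state of the methoxycarbonyl member, 2.01 Å. I compare the two new bonds within each member. C2-C5 is further along than C7-O8 at the transition state of the methyl member, and at the transition state of the methoxycarbonyl member, C7-O8 is less advanced than C2-C5.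

Now the carbon that carries the group. The charge on C5 at the transition state of the methyl member, 0.15 e, is more positive than that at the transition state of the methoxycarbonyl member, 0.08 e. O8 is its partner in the old double bond. The charge on O8 at the transition state of the methyl member, -0.52 e, is more negative than that at the transition state of the methoxycarbonyl member, -0.48 e.

Where on the path do these saddle points sit? The transition state is central in both members.

Where does the step end? The reaction energy in electronic energy between the separate, relaxed molecules of the two sides at ωB97M-V/def2-TZVP//B3LYP-D3(BJ)/def2-SVP in the gas phase for the methyl member, -3.8 kcal/mol, is higher than that for the methoxycarbonyl member, -10.4 kcal/mol.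

I take one more look at the barriers. The barrier in electronic energy above the separated molecules at B3LYP-D3(BJ)/def2-SVP in the gas phase for the methyl member, 19.2 kcal/mol, is higher than that for the methoxycarbonyl member, 7.8 kcal/mol.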